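`C[Si](C)(C)C[CH2:2][C:1]Cl`

The bonds H2-C1 and H2-C2 are the ones to be made and broken in `C[Si](C)(C)C[CH2:2][C:1]Cl>>C[Si](C)(C)C/[CH:2]=[CH:1]\Cl`. As drawn, from left to right, this step is a 1,2-shift of hydrogen in a singlet carbene.

What is the reactant? C1 is the carbene carbon, with two bonds, one to chlorine and one to C2. C2 is a methylene carbon: it bears H2, a second hydrogen and a further methylene group, and that group is bonded to the silicon of a trimethylsilyl group.

What is the product? It is an alkene with C1 and C2 as the two ends of its double bond. C1 bears the chlorine and the former H2. C2 bears one hydrogen and the trimethylsilylmethyl group. The chlorine and the trimethylsilylmethyl group are drawn cis across the double bond.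

Which bonds are new, and which are gone? H2-C1 is new on the product side and H2-C2 is gone: H2 passes from C2 to C1. C2-C1, drawn single in the reactant, rises to a double bond.

Electronic energies in the gas phase are used throughout; the geometries come from B3LYP-D3(BJ)/def2-SVP and stay the same at both levels; a reaction energy is the difference between the reactant and the product, each at its lowest located minimum. From B3LYP-D3(BJ)/def2-SVP to B3LYP-D3(BJ)/def2-TZVP this step's reaction energy goes from -64.3 kcal/mol to -63.3 kcal/mol; the shift is +1.0 kcal/mol. For this class (117 counted steps), the shift has its median at +1.5 kcal/mol; +0.7 kcal/mol to +2.2 kcal/mol holds eight of ten; among those counted, this step lies inside that span. On a further step of the class, its reaction energy at B3LYP-D3(BJ)/def2-SVP plus 1.5 kcal/mol stands for the one at B3LYP-D3(BJ)/def2-TZVP, usually to within 0.8 kcal/mol, as far as that span reaches from the median; what the margin covers is the shift's spread among the counted steps, not the error of either level. Applied to this step, the rule turns -64.3 kcal/mol into -62.8 kcal/mol (plus 1.5 kcal/mol), where B3LYP-D3(BJ)/def2-TZVP gives -63.3 kcal/mol; the difference, 0.5 kcal/mol, is inside the margin.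

How often such an estimate holds was counted on some computed cases of the class; for further cases it may hold less often.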